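We begin with the bonds that have to be made and broken, and you find them on the labelled atoms of this reaction: `C[O:5][C:1](C)(N)[CH2:9][NH:8]C>>C[O:5][CH2:9][C:1](C)(N)[NH:8]C`. A class here gathers steps in which the same bonds change; in this step a carbon-nitrogen bond forms, a carbon-oxygen bond forms, a carbon-nitrogen bond breaks and a carbon-oxygen bond breaks; its fellow members are steps that start from one molecule, from two public data sets, recomputed here. In the steps of one class the same bonds change and the same ones share an atom; the members have at most 9 non-hydrogen atoms.

Which bonds are they, by label? C1-N8 and C9-O5 form, while C1-O5 and C9-N8 break. Four atoms carry all of this: C1, C9, O5 and N8. Now, what is the reactant? It is a single open-chain molecule, neutral as drawn, with no ring anywhere in it. Start at C1. This carbon carries no hydrogen, and its four partners are O5, a methyl group, an amino group and the methylene carbon C9. What is O5? It is the oxygen of a methoxy group, bound to C1 on one side and to its methyl carbon on the other. Next, look at C9, which bears two hydrogens and is joined to N8. And N8? It is an amine nitrogen with one hydrogen and a methyl group besides C9.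

What is new in the product, an isomer of the reactant? C1 now bears N8 as a methylamino group, which puts two nitrogens on that carbon, and C9 now bears O5 as a methoxy group. What do the reacting atoms form at the saddle point? You count a ring of four atoms there.

B3LYP-D3(BJ)/def2-SVP for energies, geometries and harmonic frequencies alike, an ideal gas at 298.15 K and 1 atm; in this class one molecule passes through the saddle point, and barriers count from the minimum at the reactant end of the path. To reach a free energy of activation the electronic barrier is corrected for zero-point energy, for thermal enthalpy and, through minus the temperature times its change, for entropy. In electronic energy the barrier is 74.4 kcal/mol, in free energy 69.7 kcal/mol: this step's correction comes to -4.7 kcal/mol. -1.0 kcal/mol is the entropy term by itself: translation and nearly all rotation of the single molecule carry through to the saddle point unchanged. 104 of this class's steps give a median correction of -4.1 kcal/mol; their middle four fifths span -5.5 kcal/mol to -2.4 kcal/mol; the step told here lies inside that range. The rule to carry over: electronic barrier less 4.1 kcal/mol gives the barrier in free energy, within 1.7 kcal/mol for at least four in five counted steps. What the median correction gives here, 70.3 kcal/mol, misses the computed 69.7 kcal/mol by 0.6 kcal/mol: inside the margin.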